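The bonds to be made and broken in `CC(C)(C)[C:6](/[CH:7]=[CH:4]\[CH:5]=[CH2:9])=[C:3]=O>>CC(C)(C)[C:6]1=[CH:7][CH:4]=[CH:5][CH2:9][C:3]1=O` can be counted from the atom labels. One bond forms, C3-C9, and no bond breaks: every other change is a change of bond order along the carbon chain. The reactant is a ketene: C3 carries the oxygen atom and is doubly bonded to C6, which also bears the tert-butyl group. From C6 the chain runs on through C7, C4 and C5 to C9, a terminal methylene carbon, with double bonds between C7 and C4 and between C5 and C9. Three carbon-carbon double bonds thus alternate with two single bonds over six carbons. The drawn double bond between C7 and C4 has C6 and C5 cis to each other, so the chain ends C3 and C9 can reach each other. Joining these ends makes C3-C9 the new bond and closes a six-membered ring of C3, C6, C7, C4, C5 and C9. C3 then has three neighbours, C6, C9 and the oxygen atom, and C9 has two carbon neighbours, C5 and C3, in place of one. The double bonds must rearrange for every carbon to keep its valence. C3-C6, C7-C4 and C5-C9 each drop to a single bond, while C6-C7 and C4-C5 each rise to a double bond. The carbon-oxygen double bond stays as drawn, so the product is a cyclohexadienone with C3 as its ketone carbon, flanked by C6 with the tert-butyl group and by C9 as a ring methylene. No hydrogen atom changes place: C7, C4 and C5 each carry one hydrogen on both sides of the arrow, and C9 carries two. Neither structure bears a formal charge. All six bond changes belong to one reaction step, and the height of its barrier is the question that remains.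

Each number in a solvent rests on single points at the gas-phase geometries, in electronic energy at B3LYP-D3(BJ)/def2-SVP, and is set against the gas phase; the barrier is counted from the minimum at the reactant end of the path; up to 0.5 kcal/mol counts as about the same. The calculation gives this ring closure a barrier of 8.0 kcal/mol in the gas phase. For acetonitrile, the conductor-like model lowers the barrier by 0.2 kcal/mol; SMD lowers it by 0.3 kcal/mol: both count as about the same as in the gas phase. For toluene, the conductor-like model lowers the barrier by 0.1 kcal/mol; SMD lowers it by 0.2 kcal/mol: both count as about the same as in the gas phase. Acetonitrile and toluene leave the barrier about where the other does, 0.1 kcal/mol apart, both in the conductor-like model. Charges are IAO charges. The labelled atoms are the six chain carbons C3, C6, C7, C4, C5 and C9, and the bonds that change at them are C3-C9, which forms, C6-C7 and C4-C5, which rise to double bonds, and C3-C6, C7-C4 and C5-C9, which drop to single bonds. Signs aside, the labelled atoms bear 0.11 e less charge at the transition state than at the reactant end of the path. Take 100 steps computed alike whose labelled atoms bear over 0.10 e less charge, signs aside, at the transition state: acetonitrile in the conductor-like model lowers the barrier in 31 of them, leaves it about the same in 35 and raises it in 34; this step is among the 35 with about the same barrier; in SMD acetonitrile leaves this step's barrier about the same.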